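`O=c1o[cH:8][c:7](C(F)(F)F)[cH:6][cH:2]1.CC(C)(C)[C:9]#[CH:4]>>CC(C)(C)[C:9]1=[CH:4][C@H:8]2OC(=O)[C@@H:2]1[CH:6]=[C:7]2C(F)(F)F`

`O=c1o[cH:8][c:7](C(F)(F)F)[cH:6][cH:2]1.c1ccc([C:9]#[CH:4])nc1>>O=C1O[C@H:8]2[C:7](C(F)(F)F)=[CH:6][C@@H:2]1[C:9](c1ccccn1)=[CH:4]2`

The two reactions drawn here belong to one class: read from left to right, each is a Diels-Alder reaction of a 2-pyrone with an alkyne.

The diene partner is identical in the tert-butyl member and the 2-pyridyl member: a pyrone, a six-membered ring of five carbons and one oxygen, with a carbonyl group on the ring. From the ring oxygen, the ring runs through C8, C7, C6 and C2 to the carbonyl carbon, and a trifluoromethyl group sits on C7. The other partner in each reaction is a terminal alkyne with the triple bond C9-C4 and a hydrogen on C4. In both reactions two bonds form, C2-C9 and C8-C4, and no bond breaks as drawn. C2 is the ring carbon next to the carbonyl carbon, and C8 is the ring carbon next to the ring oxygen. Within the pyrone, C2-C6 and C7-C8 each drop to a single bond, and C6-C7 rises to a double bond; C9-C4 is drawn double in the product. The one group that is changed stands on C9, an atom that gains a bond: the tert-butyl member has a tert-butyl group there, attached through its quaternary carbon, and the 2-pyridyl member has a pyridine ring, attached through the ring carbon adjacent to the ring nitrogen. Each product is a bridged bicycle with C2 and C8 as bridgeheads, linked by three two-atom bridges: the lactone unit, C6-C7 and C9-C4.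

Every barrier below is an electronic energy in the gas phase; both members' barriers are counted from the separated molecules; which barrier is the lower is said only for gaps over 1.0 kcal/mol; one set of geometries, from B3LYP-D3(BJ)/def2-SVP, serves both levels.

At B3LYP-D3(BJ)/def2-SVP, the tert-butyl member has a barrier of 17.1 kcal/mol and the 2-pyridyl member one of 14.7 kcal/mol; between the two lies a gap of 2.4 kcal/mol, the 2-pyridyl member being the lower.

The tert-butyl member's barrier stands at 21.1 kcal/mol and the 2-pyridyl member's at 18.4 kcal/mol at B3LYP-D3(BJ)/def2-TZVP, a gap of 2.7 kcal/mol with the 2-pyridyl member as the lower.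

Going from B3LYP-D3(BJ)/def2-SVP to B3LYP-D3(BJ)/def2-TZVP, the barrier of the tert-butyl member moves by +4.0 kcal/mol, that of the 2-pyridyl member by +3.7 kcal/mol; the gap between the two, counted as the 2-pyridyl member's barrier less the tert-butyl member's, changes from -2.4 kcal/mol to -2.7 kcal/mol, by 0.3 kcal/mol.

For the 533 pairs counted in this class, which 315 reactions make up, the same change of level moves a barrier by 3.7 kcal/mol in the median and a pair's gap by 0.5 kcal/mol, sizes without sign; eight of ten gaps move by 1.0 kcal/mol or less; 344 of the pairs have a gap that is called at B3LYP-D3(BJ)/def2-SVP: at B3LYP-D3(BJ)/def2-TZVP the order is kept in 296 of these, turned round in none and too close to call in 48; the count holds this pair too.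

If a further pair of this class is in question, carry the gap over from B3LYP-D3(BJ)/def2-SVP to B3LYP-D3(BJ)/def2-TZVP unchanged and allow 1.0 kcal/mol, which covers eight cases of ten; the barriers themselves move at least twice as far: 3.7 kcal/mol in the median against 0.5 kcal/mol; the 1.0 kcal/mol comes from the spread of the gaps' moves and holds nothing of the error of either level.

Worked on this pair: a move of 0.3 kcal/mol, within the 1.0 kcal/mol that eight of ten keep; the 2-pyridyl member has the lower barrier at B3LYP-D3(BJ)/def2-SVP and at B3LYP-D3(BJ)/def2-TZVP alike: the order holds.

How often such an estimate holds was counted on some computed cases of the class; for further cases it may hold less often.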